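The forecaster thought first of the two molecules on the left of the arrow as a pair of ketenes.

The step as drawn is `CO[CH:8]=[C:2]=O.CC(C(C)C)=[C:5]=[O:4]>>CO[C@H:8]1[C:2](=O)[O:4]/[C:5]1=C(/C)C(C)C`. As drawn, from left to right, this step is a [2+2] cycloaddition of two ketenes to a 4-alkylidene beta-lactone (the diketene type). Partner A is `CO[CH:8]=[C:2]=O`, which bears C2 and C8, and partner B is `CC(=[C:5]=[O:4])C(C)C`, which bears O4 and C5.

What can be read off the drawing? C8 carries the methoxy group and C2 is the central carbon of partner A. C5 is the central carbon of partner B, O4 is its oxygen, and its terminal carbon carries a methyl and an isopropyl group. C8-C5 and C2-O4 are the two bonds that form. In the drawn product the ring runs through C8, C2, O4 and C5, and C5 bears an exocyclic double bond to the carbon with the two alkyl groups.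

Where would the attack begin? The forecaster reasoned that the methoxy group would donate into the ketene and make C8 the nucleophilic end of partner A, but mistook the cause: the methoxy group donates towards C2, and C8 is the nucleophilic end because of the ketene's carbonyl oxygen. It thought that the alkyl groups of partner B would be only weak donors. The forecaster expected C5 to be the strongly electrophilic site, the place where C8 would land.

Would the two bonds grow evenly? The forecaster expected them to form very unequally. It reasoned that C8-C5 would form first and that C2-O4 would trail, closing largely after the transition state. At that point the C2-O4 distance should be clearly longer than the C8-C5 distance.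

How high would the barrier be, and what would the transition state look like? The forecaster expected a barrier lower than that of two unactivated ketenes, since the attack would join what it took to be a donor-activated carbon to a ketene central carbon. It judged that the developed carbon-carbon contact would make the transition state central overall.

How high is the climb? Unless something else is named, an energy here is an electronic energy at ωB97M-V/def2-TZVP on geometries from B3LYP-D3(BJ)/def2-SVP in the gas phase, and a barrier is counted from the separated molecules. The calculation gives a barrier in electronic energy above the separated molecules at ωB97M-V/def2-TZVP//B3LYP-D3(BJ)/def2-SVP in the gas phase that comes to 15.8 kcal/mol. The blind forecast of 19.0 kcal/mol for the barrier in electronic energy above the separated molecules at ωB97M-V/def2-TZVP//B3LYP-D3(BJ)/def2-SVP in the gas phase came out 3.2 kcal/mol too high.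

What separates the two ends of the step? Computed for the whole step is a reaction energy in electronic energy between the separate, relaxed molecules of the two sides at ωB97M-V/def2-TZVP//B3LYP-D3(BJ)/def2-SVP in the gas phase that comes to -41.8 kcal/mol. The path runs in one stage.

How close are the two new contacts at the top of the climb? The optimised structure has C8-C5 measuring 2.13 Å at the transition state. The forecast of 2.10 Å for C8-C5 came out 0.03 Å too short, which counts as a hit. For the carbon-oxygen contact the same structure has C2-O4 measuring 2.13 Å. The forecast of 2.40 Å for C2-O4 came out 0.27 Å too long. The finished ring has C8-C5 measuring 1.52 Å at the product end of the path and C2-O4 measuring 1.39 Å.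

Which pair of frontier orbitals lies closer? The gap from the HOMO of partner A to the LUMO of partner B at B3LYP-D3(BJ)/def2-SVP, 4.9 eV, is larger than the gap from the HOMO of partner B to the LUMO of partner A at B3LYP-D3(BJ)/def2-SVP, 4.2 eV.

Which way does charge move? The charges are IAO charges and the bond orders are of Wiberg's kind, in the IAO basis, at B3LYP-D3(BJ)/def2-SVP. In the calculation, partner A has given up 0.20 e of charge at the transition state, and partner B has taken up 0.20 e of charge at the transition state.

How far have the bonds come? The two new contacts show a bond order of 0.30 for C8-C5 at the transition state and a bond order of 0.21 for C2-O4. The two bonds of the ketenes show a bond order of 1.34 for C8-C2 and a bond order of 1.59 for C5-O4. C8-C5 has made 31% of its change in bond order, and C2-O4 has made 20% of its change in bond order. The two forming bonds have made 26% of their change in bond order on average. The blind forecast that the transition state would be central does not hold: the transition state is early.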